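`O=[C:9]1[CH2:6][C:7](c2cc(F)cc(F)c2)=[CH:1][CH2:8][O:5]1`

Two bonds have to break: C6-C9 and C8-O5. C6-C7, C1-C8 and O5-C9 each rise to a double bond. C7-C1 drops to a single bond. Each of these bonds belongs to one ring.

What does that ring look like? The reactant `O=[C:9]1[CH2:6][C:7](c2cc(F)cc(F)c2)=[CH:1][CH2:8][O:5]1` is a six-membered ring with one oxygen in it. Walking round from that oxygen: O5 is bonded to C9, which carries the carbonyl oxygen; C9 is bonded to the methylene carbon C6; C6 is bonded to C7, which bears the aryl ring with its two fluorine atoms; C7 is double-bonded to C1; C1 is bonded to the methylene carbon C8; and C8 is bonded back to O5. With its labels, the reactant is `O=[C:9]1[CH2:6][C:7](c2cc(F)cc(F)c2)=[CH:1][CH2:8][O:5]1`.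

What comes out of it? With C6-C9 and C8-O5 broken, C9, O5 and the carbonyl oxygen leave as carbon dioxide, `O=C=O`. C6, C7, C1 and C8 stay joined as a chain of four carbons, the diene `[CH2:8]=[CH:1][C:7](=[CH2:6])c1cc(F)cc(F)c1`, with the aryl ring still on C7.

The step drawn here, read from left to right, is a retro-hetero-Diels-Alder loss of carbon dioxide from a 3,6-dihydro-2-pyranone to a diene.

The structures are now settled, and the path is still open. How high is the pass between the two ends? Where along the path does it lie? Do the two breaking bonds change as one, or in turn? The numbers that answer these questions need a common footing. Barriers are counted from the minimum at the reactant end of the path; unless something else is named they are given in electronic energy, in the gas phase, at B3LYP-D3(BJ)/def2-SVP. By bond order is meant the Wiberg bond order in the IAO basis, by charge the IAO charge.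

What do the two breaking bonds look like close to the reactant end of the stretch? The atoms to look at are the two pairs in the ring, C6 with C9 beside the carbonyl group and C8 with O5 beside the ring oxygen. Along the computed path, at 2% of the stretch of the path in which the bonds change the electronic energy at B3LYP-D3(BJ)/def2-SVP in the gas phase is 12.5 kcal/mol above the minimum at the reactant end of the path, with C6-C9 at 1.52 Å (bond order 0.94), C8-O5 at 1.60 Å (0.85).

How high is the pass? The calculation finds a barrier of 37.8 kcal/mol in electronic energy above the minimum at the reactant end of the path at B3LYP-D3(BJ)/def2-SVP in the gas phase, and beside it stands a barrier of 43.2 kcal/mol in electronic energy above the minimum at the reactant end of the path at ωB97M-V/def2-TZVP//B3LYP-D3(BJ)/def2-SVP in the gas phase.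

Where does that pass lie? On the computed path, the transition state lies at 51% of the stretch of the path in which the bonds change. Judged by how far the bond changes have come, the transition state is central.

Do the bonds change in a single sweep, or in separate stretches? In the calculation, along the path the bonds change in one stage.

Within that sweep, which of the two breaking bonds goes in front? Along the path C6-C9 lags behind C8-O5. The places on the path can be named for each bond: C8-O5 is half changed at 38% of the stretch of the path in which the bonds change, and C6-C9 is half changed at 63% of that stretch.

What is left of the two ring bonds beyond the transition state? The pairs to look at are the same ones again, C6 with C9 and C8 with O5. In the calculation, at 77% of the stretch of the path in which the bonds change the electronic energy at B3LYP-D3(BJ)/def2-SVP in the gas phase is 29.0 kcal/mol above the minimum at the reactant end of the path, with C6-C9 at 2.04 Å (bond order 0.27), C8-O5 at 2.42 Å (0.06). At 77% of that stretch the path is not yet at its end: the energy there lies 28.6 kcal/mol above the minimum at the product end of the path. For the whole step the calculation gives a reaction energy in electronic energy between the minima at the two ends of the path at B3LYP-D3(BJ)/def2-SVP in the gas phase that comes to 0.4 kcal/mol.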